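How high is the barrier when one ring turns past the other in these molecules? OrbMol v2 (a neural network potential) gave energies and structures. Before any energy appears, take the drawings in turn and read what sits at each axis.

`C1N(Cc2[c:6]([n:4](-[c:5]3[cH:7]cc(c[c:3]3F)F)[c:8](c2)-c2ccc(cc2)F)[CH3:1])CCN(C)C1`, case A, joins a pyrrole ring through its nitrogen, N4, to a benzene ring at C5, and a piperazine ring hangs by a methylene link from the pyrrole carbon next to C6. Around N4-C5 of case A, C3 bears a fluorine, C7 bears a hydrogen, C6 bears a methyl group and C8 bears an aryl ring. In the flat form of case A C6 lines up with C7, and C8 with C3.

`c1(ccccc1)-[c:9]1[c:16]([c:13]([nH]c1-c1ccccc1)[CH3:12])-[c:15]1[c:11](ccc[cH:14]1)F`, case B, carries its benzene ring on a pyrrole carbon instead, through C16-C15, and the pyrrole nitrogen keeps its hydrogen. A further phenyl ring sits on the carbon next to C9. Of the four atoms beside the axis of case B, C13 bears a methyl group, C9 bears an aryl ring, C11 bears a fluorine and C14 bears a hydrogen. Going through the plane brings C13 of case B past C14 and C9 past C11.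

`[cH:17]1[c:20]([c:25](ccc1)F)-[n:19]1[c:23]([CH3:22])nn[c:24]1-[c:21]1c(cccc1)-c1ccccc1`, case C, is built on a triazole ring, whose N19 is bonded to C20 of a benzene ring. The ring at C21 carries a phenyl ring on its neighbouring carbon. Of the four atoms beside the axis of case C, C25 bears a fluorine, C17 bears a hydrogen, C23 bears a methyl group and C24 bears an aryl ring. At the transition state C23 of case C faces C17 and C24 faces C25.

Each shows a biaryl-type turn through the plane. How do the barriers rank?

Follow the angle through each turn first, along with the nearest hydrogens on the edge where the methyl group passes. The angle between the two ring planes of case B is about 50° before the turn, 3° at the transition state and about 55° after the turn. On the edge where C13 of case B faces C14, the closest contact at the transition state is H12···H14 at 2.03 Å. At the saddle point the twist about N19-C20 of case C comes to 8°; it is about 65° before the turn and about 65° after the turn. Where C23 of case C passes C17, the nearest approach is H22···H17 at 1.92 Å. A turn about C24-C21 of case C comes with the motion. The twist about N4-C5 of case A reads 12° at the saddle, against about 65° before the turn and about 65° after the turn. Where C6 of case A passes C7, the nearest approach is H1···H7 at 1.87 Å.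

These angles and contacts belong to the same calculated surface as the energies. The potential imitates ωB97M-V with def2-TZVPD. Now read the energies, one turn after another.

The zero is the first minimum, with gas-phase electronic energy. The first turn takes a climb of 13.3 kcal/mol to the saddle point for case B. The calculation then places a saddle point 19.4 kcal/mol above the start for case C. The last turn costs a climb of 24.7 kcal/mol to the saddle point for case A. A single starting conformer stands behind each barrier.

Compare the ends of each turn as well. End minus start of case A comes to 0.5 kcal/mol, and the two count as level. The barriers rise in the order case B, case C, case A. End minus start of case B is 0.7 kcal/mol, too little to call one the lower. The molecules differ in more than the groups beside the axis. Counted from the start, the final form of case C is 5.0 kcal/mol higher. Each molecule has a single located saddle point here, and others may exist.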